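What stands on and next to the reacting atoms in `C[N+:5](C)([O-:4])[CH2:3][CH2:8]C1CC1>>C[N:5](C)[OH:4].C1CC1[CH:8]=[CH2:3]`? The reactant `C[N+:5](C)([O-:4])[CH2:3][CH2:8]C1CC1` is an amine oxide. N5 carries a positive formal charge, two methyl groups, the negatively charged O4 and the methylene carbon C3. C3 is joined to C8, and C8 bears the hydrogen H8, another hydrogen and a cyclopropyl ring.

As drawn, from left to right, this step is a Cope elimination.

Which bonds change, and between which atoms? O4 takes H8 from C8: H8-O4 forms and H8-C8 breaks. C3-N5 breaks as well.

What comes out? Two molecules form. One is dimethylhydroxylamine `C[N:5](C)[OH:4]`, where O4 bears the former H8 and N5 is a neutral amine nitrogen. The other is vinylcyclopropane `[CH2:3]=[CH:8]C1CC1`: C8-C3 rises to a double bond, C3 is now a methylene end, and C8 bears the ring and one hydrogen.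

Electronic energies in the gas phase, barriers from the reactant at its lowest located minimum; both levels on geometries from B3LYP-D3(BJ)/def2-SVP.

At B3LYP-D3(BJ)/def2-SVP this step's barrier is 20.2 kcal/mol, at B3LYP-D3(BJ)/def2-TZVP 23.8 kcal/mol: a move by +3.6 kcal/mol.

Eight of ten of the 58 steps of its class computed alike show a move between +1.7 kcal/mol and +3.7 kcal/mol, with a median of +2.9 kcal/mol: this step lies inside that span.

For a next step of this class computed alike, add the class's median to its barrier at B3LYP-D3(BJ)/def2-SVP and allow 1.2 kcal/mol either way for the barrier at B3LYP-D3(BJ)/def2-TZVP: eight of ten or more of the counted steps lay inside.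

This step's own barriers, 20.2 kcal/mol at B3LYP-D3(BJ)/def2-SVP and 23.8 kcal/mol at B3LYP-D3(BJ)/def2-TZVP, differ by 3.6 kcal/mol; the class's median added gives a sum of 23.1 kcal/mol, 0.7 kcal/mol away: within the allowance.

This step is one of the 58 steps counted.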